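What sits on the reacting atoms in `FC(F)(F)[C:6]([CH:2]=[CH2:8])=[CH2:5].O=C(C(F)(F)F)[CH:7]=[CH2:4]>>O=C(C(F)(F)F)[C@H:7]1[CH2:8][CH:2]=[C:6](C(F)(F)F)[CH2:5][CH2:4]1`? C6 carries the trifluoromethyl group and is joined to C2 and C5, and C5 and C8 are methylene ends. C7 carries the trifluoroacetyl group and is joined to C4, another methylene end. As drawn, from left to right, this step is a Diels-Alder reaction. Two bonds form, C8-C7 and C5-C4; C2-C6 rises to a double bond, while C8-C2, C6-C5 and C7-C4 each drop to a single bond. The transition state in question is endo, with the carbonyl group on C7 s-cis.

What might one expect from these structures alone? The forecaster reasoned that the trifluoroacetyl group would strongly activate the C7-C4 double bond. It reasoned that the trifluoromethyl group on C6 would make the diene a weaker donor and partly cancel that benefit. The forecaster concluded that the barrier would be lowered only in part. The forecaster also reasoned that trading two pi bonds for two sigma bonds would make the step strongly exothermic.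

What must be agreed before any energy is quoted? Unless something else is named, an energy here is an electronic energy at ωB97M-V/def2-TZVP on geometries from B3LYP-D3(BJ)/def2-SVP in the gas phase and a barrier is counted from the separated molecules. How high is the saddle point on that count? The calculation finds a barrier of 11.9 kcal/mol at ωB97M-V/def2-TZVP//B3LYP-D3(BJ)/def2-SVP in the gas phase, in electronic energy, above the separated molecules. On the barrier, the blind forecast of 18.0 kcal/mol for the barrier in electronic energy above the separated molecules at ωB97M-V/def2-TZVP//B3LYP-D3(BJ)/def2-SVP in the gas phase came out 6.1 kcal/mol too high.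

Is a bare electronic energy all that has to be known? With zero-point energy included, the saddle point stands at a barrier of 13.6 kcal/mol at ωB97M-V/def2-TZVP//B3LYP-D3(BJ)/def2-SVP in the gas phase, in electronic energy with zero-point energy, above the separated molecules. The enthalpy of activation is the heat content of the transition state minus that of the separated molecules, with zero-point and thermal terms included. That kind of energy brings a barrier of 12.8 kcal/mol at ωB97M-V/def2-TZVP//B3LYP-D3(BJ)/def2-SVP in the gas phase, in enthalpy, above the separated molecules. What does free energy say? The harmonic treatment brings a barrier of 27.3 kcal/mol at ωB97M-V/def2-TZVP//B3LYP-D3(BJ)/def2-SVP in the gas phase, in free energy (harmonic, 1 atm), above the separated molecules. The low modes get their own treatment in a barrier of 28.2 kcal/mol at ωB97M-V/def2-TZVP//B3LYP-D3(BJ)/def2-SVP in the gas phase, in free energy (low modes after Grimme, 1 atm), above the separated molecules. The standard state is the remaining choice, and it brings a barrier of 25.4 kcal/mol at ωB97M-V/def2-TZVP//B3LYP-D3(BJ)/def2-SVP in the gas phase, in free energy (harmonic, 1 M), above the separated molecules. With both choices made, the saddle point stands at a barrier of 26.3 kcal/mol at ωB97M-V/def2-TZVP//B3LYP-D3(BJ)/def2-SVP in the gas phase, in free energy (low modes after Grimme, 1 M), above the separated molecules.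

Does the height depend on the method applied to those structures? Level after level on the same structures (the saddle point and the minima on both sides, from B3LYP-D3(BJ)/def2-SVP), the barrier in electronic energy above the separated molecules in the gas phase reads 3.9 kcal/mol at B3LYP-D3(BJ)/def2-SVP, 6.9 kcal/mol at M06-2X/6-31G(d), 6.1 kcal/mol at PBE0-D3(BJ)/def2-TZVP, 8.2 kcal/mol at ωB97X-D/def2-SVP and 11.9 kcal/mol at ωB97M-V/def2-TZVP. How far does each method stand from the one that made the geometry? Set against B3LYP-D3(BJ)/def2-SVP, M06-2X/6-31G(d)//B3LYP-D3(BJ)/def2-SVP raises the barrier, counted from the separated molecules, by 3.0 kcal/mol; both barriers are in electronic energy in the gas phase. Next, set against B3LYP-D3(BJ)/def2-SVP, PBE0-D3(BJ)/def2-TZVP//B3LYP-D3(BJ)/def2-SVP raises the barrier, counted from the separated molecules, by 2.2 kcal/mol; both barriers are in electronic energy in the gas phase. Then, set against B3LYP-D3(BJ)/def2-SVP, ωB97X-D/def2-SVP//B3LYP-D3(BJ)/def2-SVP raises the barrier, counted from the separated molecules, by 4.3 kcal/mol; both barriers are in electronic energy in the gas phase.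

Where does the step lead? The path ends with a reaction energy of -46.8 kcal/mol at ωB97M-V/def2-TZVP//B3LYP-D3(BJ)/def2-SVP in the gas phase, in electronic energy, between the minima at the two ends of the path. The geometry's own method gives a reaction energy of -44.5 kcal/mol at B3LYP-D3(BJ)/def2-SVP in the gas phase, in electronic energy, between the minima at the two ends of the path. The separated molecules give a reaction energy of -50.0 kcal/mol at ωB97M-V/def2-TZVP//B3LYP-D3(BJ)/def2-SVP in the gas phase, in electronic energy, between the separate, relaxed molecules of the two sides. The blind forecast of -38.0 kcal/mol for the reaction energy in electronic energy between the separate, relaxed molecules of the two sides at ωB97M-V/def2-TZVP//B3LYP-D3(BJ)/def2-SVP in the gas phase came out 12.0 kcal/mol too high.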